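Notes to self on the alcohol and imine pair, starting from the drawing: `FC(F)[CH2:1][OH:6].CS(=O)(=O)/[N:9]=[CH:5]/c1ccccc1>>FC(F)[CH:1]=[O:6].CS(=O)(=O)[NH:9][CH2:5]c1ccccc1`. On the left, C1 carries a difluoromethyl group, the oxygen O6 and the hydrogen H1, and H6 is bonded to O6. In the partner, C5 carries a phenyl ring and a hydrogen and is double-bonded to N9, and N9 carries the methanesulfonyl group. Reading across the arrow, H1 moves from C1 to C5 and H6 moves from O6 to N9. Two bonds form, H1-C5 and H6-N9, and two break, H1-C1 and O6-H6. C1-O6 rises to a double bond, and C5-N9 drops to a single bond.

The step drawn here, read from left to right, is an uncatalysed transfer of two hydrogens from an alcohol to an imine.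

The saddle point and the minima on both sides were optimised at B3LYP-D3(BJ)/def2-SVP in the gas phase, and every other level here is a single point on those geometries. What are the open questions? How high is this barrier on the optimisation's own level, what does each other level give for the same saddle point, and how far apart are those numbers?

Convention for these notes: unless something else is named, an energy here is an electronic energy at B3LYP-D3(BJ)/def2-SVP in the gas phase and a barrier is counted from the separated molecules. The starting number for the saddle point is a barrier that comes to 21.1 kcal/mol in electronic energy above the separated molecules at B3LYP-D3(BJ)/def2-SVP in the gas phase. Swapping the basis set gives a barrier that comes to 24.7 kcal/mol in electronic energy above the separated molecules at B3LYP-D3(BJ)/6-31G(d)//B3LYP-D3(BJ)/def2-SVP in the gas phase. A second swap of basis set gives a barrier that comes to 28.5 kcal/mol in electronic energy above the separated molecules at B3LYP-D3(BJ)/def2-TZVP//B3LYP-D3(BJ)/def2-SVP in the gas phase. Another functional on that same basis set gives a barrier that comes to 32.4 kcal/mol in electronic energy above the separated molecules at ωB97M-V/def2-TZVP//B3LYP-D3(BJ)/def2-SVP in the gas phase.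

Now the two sides of the arrow as separate molecules, taken in the same order. The optimisation's own level has a 2.1 kcal/mol reaction energy in electronic energy between the separate, relaxed molecules of the two sides at B3LYP-D3(BJ)/def2-SVP in the gas phase. The first swap of basis set has a 3.9 kcal/mol reaction energy in electronic energy between the separate, relaxed molecules of the two sides at B3LYP-D3(BJ)/6-31G(d)//B3LYP-D3(BJ)/def2-SVP in the gas phase. The second swap has a 4.2 kcal/mol reaction energy in electronic energy between the separate, relaxed molecules of the two sides at B3LYP-D3(BJ)/def2-TZVP//B3LYP-D3(BJ)/def2-SVP in the gas phase. The change of functional has a 2.7 kcal/mol reaction energy in electronic energy between the separate, relaxed molecules of the two sides at ωB97M-V/def2-TZVP//B3LYP-D3(BJ)/def2-SVP in the gas phase.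

Back to the barrier, this time with each single point set against the optimisation's own level. For the first swap of basis set, with B3LYP-D3(BJ)/def2-SVP as the reference, B3LYP-D3(BJ)/6-31G(d)//B3LYP-D3(BJ)/def2-SVP gives a barrier, counted from the separated molecules, that is 3.6 kcal/mol higher, in electronic energy in the gas phase. For the second swap, with B3LYP-D3(BJ)/def2-SVP as the reference, B3LYP-D3(BJ)/def2-TZVP//B3LYP-D3(BJ)/def2-SVP gives a barrier, counted from the separated molecules, that is 7.4 kcal/mol higher, in electronic energy in the gas phase. For the change of functional, with B3LYP-D3(BJ)/def2-SVP as the reference, ωB97M-V/def2-TZVP//B3LYP-D3(BJ)/def2-SVP gives a barrier, counted from the separated molecules, that is 11.3 kcal/mol higher, in electronic energy in the gas phase.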